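`[CH3:1][OH:9].Cc1cccc([C:8](C)=[O:7])c1`

C1 carries three hydrogens, one of them H1, and the hydroxyl group O9-H9, with no carbon group attached. C8 is the carbonyl carbon of the ketone: it carries the carbonyl oxygen O7, a methyl group and a benzene ring that has a methyl group of its own, meta to C8. Drawn out, the step is `[CH3:1][OH:9].Cc1cccc([C:8](C)=[O:7])c1>>[CH2:1]=[O:9].Cc1cccc([C@@H:8](C)[OH:7])c1`. The step drawn here, read from left to right, is an uncatalysed transfer of two hydrogens from an alcohol to a carbonyl group. Two bonds form, H1-C8 and H9-O7, and two break, H1-C1 and O9-H9, while C1-O9 gains double-bond character and C8-O7 drops to a single bond.

The forecaster reasoned that the two hydrogens travel in one cyclic arrangement, and it expected the path to run in a single stage. The forecaster judged the product side to be less stable than the reactant side. It reasoned that an uphill step shifts the transition state toward the products, and it expected a late transition state. The forecaster argued that H1-C1 would have to lengthen before C8 came close enough to bond, so it expected H1-C1 to change before H1-C8. The forecaster reasoned that a step with no acid or metal to polarize the carbonyl would demand distortion and charge separation, and it guessed a figure for the barrier from that.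

Now to the calculation. Energies are given in electronic energy at B3LYP-D3(BJ)/def2-SVP in the gas phase, unless something else is named, and a barrier is counted from the complex of the two partners. Also, by bond order is meant the Wiberg bond order in the IAO basis.

Where does the transition state lie? The transition state comes at 44% of the stretch of the path in which the bonds change. Look at H1 and H9 there: at 44% of the stretch of the path in which the bonds change the electronic energy at B3LYP-D3(BJ)/def2-SVP in the gas phase is 37.5 kcal/mol above the complex of the two partners, with H1-C8 at 1.36 Å (bond order 0.44), H9-O7 at 1.12 Å (0.52), H1-C1 at 1.33 Å (0.48), O9-H9 at 1.28 Å (0.35). As to its place on the path, the blind forecast that the transition state would be late does not hold: judged by how far the bond changes have come at the transition state, 55% on average (under 40% early, over 60% late), the transition state is central; the per cent of the stretch says where it lies on the way, which is another measure.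

For the height of the climb the calculation gives a barrier in electronic energy above the complex of the two partners at ωB97M-V/def2-TZVP//B3LYP-D3(BJ)/def2-SVP in the gas phase that comes to 41.2 kcal/mol. Next to it stands a barrier in electronic energy above the complex of the two partners at B3LYP-D3(BJ)/def2-SVP in the gas phase that comes to 37.5 kcal/mol. The blind forecast of 40.0 kcal/mol for the barrier in electronic energy above the complex of the two partners at B3LYP-D3(BJ)/def2-SVP in the gas phase was 2.5 kcal/mol too high.

Do the bonds change together or one after the other? Along the path H9-O7 and H1-C8 change together. Turning to H1, the blind forecast that H1-C1 would change before H1-C8 along the path stays open: the calculation does not settle it. The forecast that the path would run in one stage holds: the path has a single stage.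

Staying with H1 and H9, at 96% of the stretch of the path in which the bonds change the electronic energy at B3LYP-D3(BJ)/def2-SVP in the gas phase is 25.3 kcal/mol above the complex of the two partners, with H1-C8 at 1.12 Å (bond order 0.84), H9-O7 at 0.98 Å (0.79), H1-C1 at 1.82 Å (0.08), O9-H9 at 1.73 Å (0.09). At 96% of that stretch the path is not yet at its end: the energy there lies 12.9 kcal/mol above the minimum at the product end of the path. The step carries a reaction energy of 12.4 kcal/mol in electronic energy between the minima at the two ends of the path at B3LYP-D3(BJ)/def2-SVP in the gas phase.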